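`c1c(cc(C)c([c:4]1)OC[CH:5]=[CH2:1])-c1cc2c(cc1)cc(cc2)CO`

The bonds at issue are C5-C4 and C1-C5, in the step `c1c(cc(C)c([c:4]1)OC[CH:5]=[CH2:1])-c1cc2c(cc1)cc(cc2)CO>>c1c(CO)ccc2cc(ccc12)-c1cc(C)c2[c:4](c1)[C@H:5](CO2)[CH2:1]`. C5-C4 forms, joining the aryl carbon C4 to the alkene carbon C5, and C1-C5 turns into a single bond; the drawn structures show no bond broken outright. In kind, the step is a closure of a five-membered ring by an aryl radical at an allyl group. C4 carries the open valence in the reactant, and in the product the open valence stands on C1, a methylene end outside the new ring. On one side C4 neighbours the ring carbon that bears the ether oxygen, and that oxygen reaches C5 through a single methylene group. The ring carbon beyond the oxygen-bearing one carries a methyl group. On the other side C4 neighbours a ring carbon bearing hydrogen, and the carbon beyond that holds the naphthalene unit with its hydroxymethyl group.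

Two questions are open about the saddle point. How far apart are C5 and C4 there? And how much has C1-C5 stretched relative to the reactant? For comparison, the computation shows C1-C5 at 1.32 Å in the path's first minimum. The optimised saddle structure shows C5-C4 at 2.30 Å at the saddle point, beside a C1-C5 length of 1.34 Å at the saddle point. The closed ring carries C5-C4 of length 1.52 Å at the end of the path, with C1-C5 at 1.48 Å in the path's last minimum.

How high is the barrier to this structure, and where does the step finish? The geometries and energies were produced by OrbMol v2, a neural network potential. As for the energies, the scale is gas-phase free energy (298 K, 1 atm, low modes treated after Grimme), from the minimum on the reactant side. This step has a barrier of 3.1 kcal/mol. Its balance is a reaction energy that comes to -33.2 kcal/mol from start to end of the path. The path began from a single starting conformer. The potential aims to copy ωB97M-V with def2-TZVPD.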